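`[BH3-:7][NH3+:3].CC(C)[C:4](C1CC1)=[O:2]`

I begin with what is drawn. The carbonyl carbon C4 of the ketone `CC(C)[C:4](=[O:2])C1CC1` carries an isopropyl group and a cyclopropyl ring. In the ketone `[O:2]=[C:4](C1CC1)C1OCCO1`, C4 carries the same cyclopropyl ring, and a 1,3-dioxolan-2-yl group stands where the isopropyl group stood. The partner in both reactions is `[BH3-:7][NH3+:3]`, with H3 on N3 and H7 on B7. I write out the isopropyl case: `[BH3-:7][NH3+:3].CC(C)[C:4](C1CC1)=[O:2]>>[BH2:7][NH2:3].CC(C)[C@@H:4](C1CC1)[OH:2]`. Two bonds form, H3-O2 and H7-C4. Two break, H3-N3 and B7-H7. C4-O2 drops to a single bond. The group that varies sits directly on C4, an atom that takes on a new bond.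

What would one predict from this alone? The forecaster reasoned that the isopropyl group would donate electrons and make hydride attack on C4 less favorable. It expected the acetal carbon, bearing two oxygens, to pull density from C4 and make a better hydride acceptor. The forecaster reasoned that the gas phase would leave this pull unscreened. It assumed that the two groups would be alike in size at the point of attachment. The forecaster expected the 1,3-dioxolan-2-yl member to have the lower barrier, and it put a figure on the gap.

Energies are given in electronic energy at ωB97M-V/def2-TZVP//B3LYP-D3(BJ)/def2-SVP in the gas phase, unless something else is named, and a barrier is counted from the separated molecules. The blind forecast that the 1,3-dioxolan-2-yl member would have the lower barrier holds: the barrier in electronic energy above the separated molecules at ωB97M-V/def2-TZVP//B3LYP-D3(BJ)/def2-SVP in the gas phase for the 1,3-dioxolan-2-yl member, 3.2 kcal/mol, is lower than that for the isopropyl member, 7.0 kcal/mol. The blind forecast of 3.0 kcal/mol for the gap by which the 1,3-dioxolan-2-yl member would lie below the other, both barriers taken in electronic energy above the separated molecules at ωB97M-V/def2-TZVP//B3LYP-D3(BJ)/def2-SVP in the gas phase, came out 0.8 kcal/mol too small, which counts as a hit. I set the two members side by side: the barrier in electronic energy above the separated molecules at ωB97M-V/def2-TZVP//B3LYP-D3(BJ)/def2-SVP in the gas phase of the isopropyl member lies 3.8 kcal/mol above that of the 1,3-dioxolan-2-yl member.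

Now I go to the transition states. By bond order is meant the Wiberg bond order in the IAO basis, by charge the IAO charge, at B3LYP-D3(BJ)/def2-SVP. The group stands on C4. The bond to ask about is H7-C4, together with B7-H7, the bond that gives up the same hydrogen. At the transition state of the 1,3-dioxolan-2-yl member, B7-H7 and H7-C4 are about equally far along. B7-H7 and H7-C4 are about equally far along at the transition state of the isopropyl member.

Then I take the other hydrogen, H3, on its way from N3 to O2. At the transition state of the 1,3-dioxolan-2-yl member, H3-O2 and H3-N3 are about equally far along. H3-O2 and H3-N3 are about equally far along at the transition state of the isopropyl member.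

I widen the view to all the reacting atoms. Across them, the two members are about the same in the mean share of their change in bond order that the four forming and breaking bonds have made, the charge on H3, the charge on N3, the charge on B7, the charge on H7, the charge on C4, the charge on O2 and the synchronicity, all at the transition state.

Where does each step end? The reaction energy in electronic energy between the separate, relaxed molecules of the two sides at ωB97M-V/def2-TZVP//B3LYP-D3(BJ)/def2-SVP in the gas phase for the 1,3-dioxolan-2-yl member, -22.8 kcal/mol, is lower than that for the isopropyl member, -16.1 kcal/mol.

One more pair of barriers remains. The barrier in electronic energy above the separated molecules at B3LYP-D3(BJ)/def2-SVP in the gas phase for the 1,3-dioxolan-2-yl member, -3.6 kcal/mol, is lower than that for the isopropyl member, 1.2 kcal/mol.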